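Which bonds have to be made and broken in `C/[CH:8]=[S+:5]/[O-:4].FC(F)(F)[C:2]#[C:9]C(F)(F)F>>C[C@@H:8]1[S:5][O:4][C:9](C(F)(F)F)=[C:2]1C(F)(F)F`? Two bonds form, C8-C2 and O4-C9. C8-S5 drops to a single bond. C2-C9 is a triple bond on the left of the arrow and a double bond on the right.

As drawn, from left to right, this step is a 1,3-dipolar cycloaddition of a sulfine (a thiocarbonyl oxide) to an alkyne.

What is the first molecule? It is the sulfine `C/[CH:8]=[S+:5]/[O-:4]`, a chain of three heavy atoms that takes part in the step: C8, S5 and O4. C8 is joined to S5 by a double bond, and S5 is joined to O4. The formal charges sit on this chain, plus on S5 and minus on O4.

What is the second molecule? It is the alkyne `FC(F)(F)[C:2]#[C:9]C(F)(F)F`. Its two reacting atoms are C2 and C9, and each of them carries one trifluoromethyl group. The group on C2 and the group on C9 are the same, so the two ends of the triple bond differ by their labels alone.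

What do the reacting atoms of the sulfine carry? C8 bears a methyl group and one hydrogen. S5 bears nothing beyond C8 and O4, and O4 bears nothing beyond S5.

What does the product look like? It is `C[C@@H:8]1[S:5][O:4][C:9](C(F)(F)F)=[C:2]1C(F)(F)F`, a ring of five atoms. Going round it, one meets C8, S5, O4, C9, C2 and then C8 again. The ring holds one double bond, C2-C9, and a trifluoromethyl group stays on each of its two atoms. C8 keeps its methyl group and its hydrogen and is now a stereocentre as drawn. S5-O4 is drawn as a single bond on both sides of the arrow, and the product carries formal charges on neither S5 nor O4.

Which end of the sulfine meets which end of the alkyne? The carbon end, C8, is joined to C2, and the oxygen end, O4, is joined to C9. Each new bond thus ties one end of the three-atom chain to one atom bearing a trifluoromethyl group.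

What shape do the reacting atoms take on the way? At the saddle point C8, S5, O4, C9 and C2 form a ring of five atoms.

A bond's progress is the share made of its change in Wiberg bond order from end to end of the path; the energies, electronic, in the gas phase, at B3LYP-D3(BJ)/def2-SVP, count from the complex of the two partners. The barrier comes to 11.4 kcal/mol, the reaction energy to -63.3 kcal/mol. At the saddle point C8-C2 measures 2.39 Å (bond order 0.26) and O4-C9 measures 2.00 Å (bond order 0.35).

The 405 steps of its class, computed alike, have a median of 30% for how far the two forming bonds have come at the saddle point, and eight of ten lie between 28% and 31%; here it is 28% on the mean: this step lies at the lower edge of that span, within a point of its end. These steps split at their median reaction energy, -57.5 kcal/mol: the more downhill half has its saddle points at a median of 29%, the other half at 30%: within a point of each other: in this class the two halves do not part; this step is of the more downhill half. Three classes, computed alike and ordered by their median reaction energies, each with that median and, behind it, the median of how far the bonds have come at its saddle points: this step's own class, 405 steps: -57.5 kcal/mol, 30%; 251 steps of the kind a [2+2] cycloaddition of two ketenes to a 4-alkylidene beta-lactone (the diketene type): -30.8 kcal/mol, 33%; 44 steps of the kind a loss of carbon dioxide from a 1,3,4-oxathiazol-2-one to a nitrile sulfide: +8.6 kcal/mol, 62%. In this step's class the bonds have come within 2 points of the class's median in eight of ten or more of the steps: so much to allow for on a next step of the class. The def2-SVP basis is too small for the bonds of oxidised sulfur. On the same geometries the more reliable ωB97M-V/def2-TZVP gives this step a barrier of 18.1 kcal/mol and a reaction energy of -54.2 kcal/mol. At ωB97M-V/def2-TZVP the median reaction energy for this step's class would be about -50 kcal/mol in place of -57.5 kcal/mol. At ωB97M-V/def2-TZVP the median reaction energy for the loss of carbon dioxide from a 1,3,4-oxathiazol-2-one to a nitrile sulfide would be about +18 kcal/mol in place of +8.6 kcal/mol.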